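A: In `CO[C:3]1=[CH:8][C@@H:4]([SiH3:2])[CH:5]=[CH:6]1` the ring's one saturated carbon, C4, carries the silyl group and has C5 and C8 as its ring neighbours. The methoxy group stands on C3, a ring atom bonded to neither C4 nor C5. The step as drawn is `CO[C:3]1=[CH:8][C@@H:4]([SiH3:2])[CH:5]=[CH:6]1>>CO[C:3]1=[CH:6][C@H:5]([SiH3:2])[CH:4]=[CH:8]1`.

B: Which bonds change?

A: Si2-C5 forms and Si2-C4 breaks. C4-C8 rises to a double bond and C6-C3 rises to a double bond, while C5-C6 drops to a single bond and C3-C8 drops to a single bond. As drawn, from left to right, this step is a [1,5]-sigmatropic shift of a silyl group around a cyclopentadiene ring.

B: How high should that climb be, from the structures alone?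

A: The forecaster pictured silicon bridging C4 and C5 at the saddle point. It reasoned that the long silicon-carbon bond would stretch readily and that silicon would tolerate the bridging geometry. One would then expect an easy shift, with a barrier well below anything a carbon or hydrogen migration would face.

B: And the methoxy group?

A: The forecaster judged that the oxygen on C3 would push the barrier up slightly. It reasoned that the effect would stay small because C3 was not a terminal carbon where charge would gather.

B: What about the two ends of the step?

A: The forecaster reasoned that the product would have the same constitution as the reactant and differ only by inversion at the stereocentre. It concluded that the two would be mirror images and should have the same energy.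

B: Then let us have the height.

A: Unless something else is named, an energy here is an electronic energy at ωB97M-V/def2-TZVP on geometries from B3LYP-D3(BJ)/def2-SVP in the gas phase, and a barrier is counted from the reactant at its lowest located minimum. The calculation finds a 15.6 kcal/mol barrier in electronic energy above the reactant at its lowest located minimum at ωB97M-V/def2-TZVP//B3LYP-D3(BJ)/def2-SVP in the gas phase. The blind forecast of 15.0 kcal/mol for the barrier in electronic energy above the reactant at its lowest located minimum at ωB97M-V/def2-TZVP//B3LYP-D3(BJ)/def2-SVP in the gas phase was 0.6 kcal/mol too low, which counts as a hit.

B: And with the vibrations at their zero point?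

A: The step then has a 15.2 kcal/mol barrier in electronic energy with zero-point energy above the reactant at its lowest located minimum at ωB97M-V/def2-TZVP//B3LYP-D3(BJ)/def2-SVP in the gas phase.

B: Enthalpy?

A: Here the step shows a 14.9 kcal/mol barrier in enthalpy above the reactant at its lowest located minimum at ωB97M-V/def2-TZVP//B3LYP-D3(BJ)/def2-SVP in the gas phase.

B: Free energy?

A: The saddle point stands at a 15.8 kcal/mol barrier in free energy (harmonic, 1 atm) above the reactant at its lowest located minimum at ωB97M-V/def2-TZVP//B3LYP-D3(BJ)/def2-SVP in the gas phase.

B: And the low modes?

A: Their treatment gives a 15.7 kcal/mol barrier in free energy (low modes after Grimme, 1 atm) above the reactant at its lowest located minimum at ωB97M-V/def2-TZVP//B3LYP-D3(BJ)/def2-SVP in the gas phase.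

B: What does the standard state do?

A: The standard state is the reference at which a free energy is quoted, for a dissolved species a fixed molar concentration instead of a fixed gas pressure. On that footing the step has a 15.8 kcal/mol barrier in free energy (harmonic, 1 M) above the reactant at its lowest located minimum at ωB97M-V/def2-TZVP//B3LYP-D3(BJ)/def2-SVP in the gas phase. The companion value is a 15.7 kcal/mol barrier in free energy (low modes after Grimme, 1 M) above the reactant at its lowest located minimum at ωB97M-V/def2-TZVP//B3LYP-D3(BJ)/def2-SVP in the gas phase.

B: Where does the step lead?

A: The step shows a reaction energy of 0.0 kcal/mol in electronic energy between the separate, relaxed molecules of the two sides at ωB97M-V/def2-TZVP//B3LYP-D3(BJ)/def2-SVP in the gas phase. As for the energy balance, the blind forecast of 0.0 kcal/mol for the reaction energy in electronic energy between the separate, relaxed molecules of the two sides at ωB97M-V/def2-TZVP//B3LYP-D3(BJ)/def2-SVP in the gas phase was exactly right, which counts as a hit. The path ends with a reaction energy of -3.1 kcal/mol in electronic energy between the minima at the two ends of the path at ωB97M-V/def2-TZVP//B3LYP-D3(BJ)/def2-SVP in the gas phase. Its geometry level has a reaction energy of -2.9 kcal/mol in electronic energy between the minima at the two ends of the path at B3LYP-D3(BJ)/def2-SVP in the gas phase.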